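`[CH2:1]=[CH2:7].CN[CH:2]([NH2:5])[NH:4]C`

Let us draw the ring on the board. Going round, we have C1, C7, N4, C2, N5 and H5, six reacting atoms, and the ring is closed only at the transition state. The two molecules that supply it are ethylene, `[CH2:1]=[CH2:7]`, and the triamine `CN[CH:2]([NH2:5])[NH:4]C`. In that second molecule the central carbon C2 carries three nitrogens: the primary amino group N5 with its hydrogen H5, the methylamino nitrogen N4, and one further methylamino group that stays where it is.

Now we read off what has to happen to reach `C[NH:4][CH2:7][CH3:1]` and `[H]/[N:5]=[CH:2]\NC`. C7-N4 forms and C1-H5 forms, so the alkene takes up a nitrogen at one end and a hydrogen at the other. H5-N5 breaks and N4-C2 breaks, so the amine leaves C2 with its new ethyl group. C7-C1 drops to a single bond, and C2-N5 rises to a double bond.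

That leaves us with questions. Where on the path does the transition state lie? How high is it? Do the four bonds that form and break change together, or one after the other, and in which sequence?

Two conventions before we walk along the path. On the bonds, charges are IAO charges and bond orders are Wiberg bond orders in the IAO basis. On the energies, what follows is electronic energy at B3LYP-D3(BJ)/def2-SVP in the gas phase wherever nothing else is named, with each barrier counted from the complex of the two partners.

We begin at the top, and we look at all four bonds round the ring there, with an eye on where H5 stands between N5 and C1. In the calculation, 40% into the stretch of the path in which the bonds change, the electronic energy at B3LYP-D3(BJ)/def2-SVP in the gas phase stands at 48.1 kcal/mol above the complex of the two partners; C1-H5 is 1.54 Å long (bond order 0.38), C7-N4 is 1.58 Å long (0.83), H5-N5 is 1.22 Å long (0.53), N4-C2 is 1.57 Å long (0.83). For the location, the transition state lies at 40% of the stretch of the path in which the bonds change. The climb to this point is a 48.1 kcal/mol barrier in electronic energy above the complex of the two partners at B3LYP-D3(BJ)/def2-SVP in the gas phase. On the same geometries we also have a 50.6 kcal/mol barrier in electronic energy above the complex of the two partners at ωB97M-V/def2-TZVP//B3LYP-D3(BJ)/def2-SVP in the gas phase.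

What about the hydrogen and its two bonds? The computed path tells us that along the path H5-N5 and C1-H5 change together. And the new bond to nitrogen against the hydrogen? Here along the path C7-N4 changes before C1-H5.

Next we move on past the top, and the thing to watch is the link between N4 and the central carbon C2, which holds the two product fragments to each other. At that stage, 74% into the stretch of the path in which the bonds change, the electronic energy at B3LYP-D3(BJ)/def2-SVP in the gas phase stands at 28.4 kcal/mol above the complex of the two partners; C1-H5 is 1.10 Å long (bond order 0.91), C7-N4 is 1.49 Å long (0.96), H5-N5 is 2.17 Å long (0.04), N4-C2 is 1.75 Å long (0.58).

The remaining question is where this bond stands in the sequence. Against the hydrogen arriving at carbon, along the path C1-H5 changes before N4-C2. As for the overall form of the path, the path runs in two stages through a single transition state, with no minimum between them.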